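`COC(=O)c1ccccc1-[c:3]1[n:7][n:1][n:5](C)[n:9]1`

Two bonds have to break, C3-N7 and N5-N1, in the reaction `COC(=O)c1ccccc1-[c:3]1[n:7][n:1][n:5](C)[n:9]1>>COC(=O)c1ccccc1[C:3]#[N+:9][N-:5]C.[N:7]#[N:1]`. As drawn, from left to right, this step is a loss of dinitrogen from a 2,5-disubstituted tetrazole to a nitrile imine. The reactant holds a five-membered ring of one carbon and four nitrogens, and the ring runs C3, N7, N1, N5, N9 and back to C3. C3 lies between N7 and N9 and carries a benzene ring as its substituent. On that benzene ring, a methyl ester group stands on the carbon next to the one joined to C3. N5 lies between N1 and N9 and carries a methyl group. N1, N7 and N9 carry no substituent, and N9 links the two substituted ring atoms, C3 and N5. The adjacent pair N1 and N7 forms the opposite side of the ring. Each of the two breaking bonds joins one atom of this pair to a substituted ring atom: N7 to C3 and N1 to N5. Cutting C3-N7 and N5-N1 opens the ring and divides its atoms into two fragments. N1 and N7 leave as dinitrogen, with a triple bond drawn between them. The other product is an open chain of C3, N9 and N5, with a triple bond drawn at C3-N9. In that chain, C3 bears the benzene ring, N9 bears a formal positive charge, and N5 bears the methyl group and a formal negative charge. The benzene ring, the ester group and the methyl group are drawn alike on both sides of the reaction. Counted from the reactant at its lowest located minimum: electronic energies, gas phase, geometries from B3LYP-D3(BJ)/def2-SVP throughout. +8.6 kcal/mol: by so much this step's barrier moves from B3LYP-D3(BJ)/def2-SVP, 43.1 kcal/mol, to ωB97M-V/def2-TZVP, 51.7 kcal/mol. That move has a median of +7.9 kcal/mol in its class (171 steps computed alike) and runs from +7.0 kcal/mol to +9.0 kcal/mol in eight of ten: this step lies inside that span. Add the class's median to a barrier at B3LYP-D3(BJ)/def2-SVP: in eight of ten or more of these steps the sum lay within 1.1 kcal/mol of the barrier at ωB97M-V/def2-TZVP; on a next step of the class allow for as much. For this step the sum is 51.0 kcal/mol and the barrier at ωB97M-V/def2-TZVP 51.7 kcal/mol: 0.7 kcal/mol apart, within the allowance; with nothing added the two barriers lie 8.6 kcal/mol apart; this step is one of the 171 steps counted.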